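`O=[C:5]=[C:1](Cl)Cl.C[C:6]#[CH:8]`

What has to be made and what has to give way at C1-C8, C5-C6, C1-C5 and C6-C8 in `O=[C:5]=[C:1](Cl)Cl.C[C:6]#[CH:8]>>C[C:6]1=[CH:8][C:1](Cl)(Cl)[C:5]1=O`? As drawn, from left to right, this step is a [2+2] cycloaddition of a ketene with an alkyne to a cyclobutenone.

What are the two molecules? The ketene, `O=[C:5]=[C:1](Cl)Cl`, is dichloroketene: a chain of oxygen, C5 and C1, with C5 doubly bonded to both of its neighbours and two chlorine atoms on C1. C5 carries nothing beyond the oxygen and C1. The alkyne, `[CH:8]#[C:6]C`, is propyne: C6 and C8 are joined by a triple bond, with a methyl group on C6 and one hydrogen on C8.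

Which bonds join the two molecules? Two bonds form. C1-C8 is a new bond from the carbon that bears the chlorines to the alkyne carbon that bears the hydrogen. C5-C6 is a new bond from the central carbon of the ketene to the alkyne carbon that bears the methyl group.

Which bonds stay but change their order? C1-C5 drops to a single bond. C6-C8 drops from a triple to a double bond. Each of these pairs of atoms stays bonded as drawn, and the carbon-oxygen double bond on C5 is drawn the same on both sides.

What is new in `C[C:6]1=[CH:8][C:1](Cl)(Cl)[C:5]1=O`? It has a four-membered ring of C1, C5, C6 and C8. C1 is now a saturated ring carbon with both chlorines, and C5 is a ring carbonyl carbon.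

Barriers from the separated molecules, in electronic energy, in the gas phase, on geometries optimised at B3LYP-D3(BJ)/def2-SVP. At B3LYP/def2-SVP this step's barrier is 19.4 kcal/mol, at B3LYP-D3(BJ)/def2-SVP 13.5 kcal/mol: a move by -5.9 kcal/mol. Its class, 33 steps computed alike, has a median of -6.1 kcal/mol for that change, with eight of ten from -8.1 kcal/mol to -4.7 kcal/mol: this step lies inside that span. Add the class's median to a barrier at B3LYP/def2-SVP: in eight of ten or more of these steps the sum lay within 2.0 kcal/mol of the barrier at B3LYP-D3(BJ)/def2-SVP; on a next step of the class allow for as much. This step's own sum, 13.3 kcal/mol, misses its barrier at B3LYP-D3(BJ)/def2-SVP by 0.2 kcal/mol: within the allowance; with nothing added the two barriers lie 5.9 kcal/mol apart; this step is one of the 33 steps counted.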